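Bonds to sort out in `O=[C:8]=[CH:9]Cl.O=[C:1]=[CH:6]Br>>O=[C:8]1[C@@H:9](Cl)[C:1](=O)[C@H:6]1Br`: C9-C1 forms, C8-C6 forms, C9-C8 drops to a single bond, and C6-C1 drops to a single bond.

The step drawn here, read from left to right, is a [2+2] cycloaddition of two ketenes to a cyclobutane-1,3-dione.

Take chloroketene on the left. C8 is its ketene carbon, with just two neighbours: a double bond to oxygen and a double bond to C9. C9 carries one hydrogen and the chlorine. Bromoketene on the right is built the same way: C1 has a double bond to oxygen and a double bond to C6, and C6 carries one hydrogen and the bromine. Both molecules are open-chain and neutral, and no structure in the scheme has a formal charge.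

The pairing needs care. C9-C1 joins the chlorine-bearing carbon of chloroketene to the carbonyl carbon of bromoketene. C8-C6 joins the carbonyl carbon of chloroketene to the bromine-bearing carbon of bromoketene. Each new bond therefore links a carbonyl carbon to a halogen-bearing carbon. The carbon-chlorine bond on C9, the carbon-bromine bond on C6 and the two carbon-oxygen double bonds appear on both sides of the arrow.

The product has a new four-membered carbon ring, running C8, C9, C1, C6. C8 and C1 are now ketone carbons, each with its oxygen and two ring neighbours, and they are not bonded to each other. C9 bears hydrogen and chlorine, C6 bears hydrogen and bromine, and both are drawn with a defined configuration.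

Counted from the separated molecules; in this class two molecules meet at the saddle point; all at B3LYP-D3(BJ)/def2-SVP in the gas phase, the geometries and harmonic frequencies too. Added here is the change in zero-point energy, the energy that a molecule's vibrations keep even at absolute zero. 12.1 kcal/mol in electronic energy, 13.1 kcal/mol with zero-point energy: a correction of +1.0 kcal/mol. Four in five of 99 counted reactions of the class show a correction from +0.7 kcal/mol to +1.7 kcal/mol, median +1.2 kcal/mol. A margin of 0.5 kcal/mol around the electronic barrier plus 1.2 kcal/mol took in at least four in five of these reactions: keep it for a further reaction. For this reaction the sum is 13.3 kcal/mol, the computed barrier 13.1 kcal/mol: a gap of 0.2 kcal/mol, inside the margin.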